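Let us put the step on the board and read it slowly: `C[S:2]Cc1ccccc1F.N#C[CH2:7][Br:3]>>C[S@@+:2](Cc1ccccc1F)[CH2:7]C#N.[Br-:3]`. S2 carries a methyl group and a methylene group, and that methylene leads to a benzene ring with a fluorine on the neighbouring ring carbon. C7 carries a cyano group, two hydrogens and Br3. Two bonds change: S2-C7 forms and C7-Br3 breaks. On the right, S2 holds three carbon groups and a formal positive charge, and Br3 stands alone as an anion.

As drawn, from left to right, this step is a bimolecular alkylation of a sulfide by an alkyl halide to a sulfonium salt.

Now, how high is the barrier of this one saddle point? Which kind of energy do we quote, and from which zero do we count? Our convention for the board comes next: unless something else is named, an energy here is an electronic energy at ωB97M-V/def2-TZVP on geometries from B3LYP-D3(BJ)/ma-def2-SVP (with p functions on hydrogen) in a conductor-like polarizable continuum model of acetonitrile, and a barrier is counted from the separated molecules; the geometries were optimised in that medium too.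

The calculation gives a 19.2 kcal/mol barrier in electronic energy above the separated molecules at ωB97M-V/def2-TZVP//B3LYP-D3(BJ)/ma-def2-SVP (with p functions on hydrogen) in a conductor-like polarizable continuum model of acetonitrile. Let us walk along the kinds of energy from there. Zero-point energy comes next, and with it we read a 19.3 kcal/mol barrier in electronic energy with zero-point energy above the separated molecules at ωB97M-V/def2-TZVP//B3LYP-D3(BJ)/ma-def2-SVP (with p functions on hydrogen) in a conductor-like polarizable continuum model of acetonitrile. Enthalpy brings us to a 19.6 kcal/mol barrier in enthalpy above the separated molecules at ωB97M-V/def2-TZVP//B3LYP-D3(BJ)/ma-def2-SVP (with p functions on hydrogen) in a conductor-like polarizable continuum model of acetonitrile. Free energy is the next kind, and here the saddle point stands at a 30.3 kcal/mol barrier in free energy (harmonic, 1 atm) above the separated molecules at ωB97M-V/def2-TZVP//B3LYP-D3(BJ)/ma-def2-SVP (with p functions on hydrogen) in a conductor-like polarizable continuum model of acetonitrile. We then change the treatment of the low modes and arrive at a 31.9 kcal/mol barrier in free energy (low modes after Grimme, 1 atm) above the separated molecules at ωB97M-V/def2-TZVP//B3LYP-D3(BJ)/ma-def2-SVP (with p functions on hydrogen) in a conductor-like polarizable continuum model of acetonitrile.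

One choice remains on this list. The standard state names the concentration, or the gas pressure, at which each dissolved species is taken to stand when its free energy is quoted. Changing it takes us to a 28.4 kcal/mol barrier in free energy (harmonic, 1 M) above the separated molecules at ωB97M-V/def2-TZVP//B3LYP-D3(BJ)/ma-def2-SVP (with p functions on hydrogen) in a conductor-like polarizable continuum model of acetonitrile. The low-mode treatment at that standard state stands at a 30.0 kcal/mol barrier in free energy (low modes after Grimme, 1 M) above the separated molecules at ωB97M-V/def2-TZVP//B3LYP-D3(BJ)/ma-def2-SVP (with p functions on hydrogen) in a conductor-like polarizable continuum model of acetonitrile.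

Every number so far starts from the separated molecules. The two partners also form a complex, and that minimum at the reactant end of the path is a zero of its own. Counted from there, the calculation has a 22.2 kcal/mol barrier in electronic energy above the complex of the two partners at ωB97M-V/def2-TZVP//B3LYP-D3(BJ)/ma-def2-SVP (with p functions on hydrogen) in a conductor-like polarizable continuum model of acetonitrile. The free-energy counterpart on the board is a 22.9 kcal/mol barrier in free energy (low modes after Grimme, 1 atm) above the complex of the two partners at ωB97M-V/def2-TZVP//B3LYP-D3(BJ)/ma-def2-SVP (with p functions on hydrogen) in a conductor-like polarizable continuum model of acetonitrile. How far apart do the two zeros lie? Counted from the complex of the two partners the barrier in electronic energy at B3LYP-D3(BJ)/ma-def2-SVP (with p functions on hydrogen) in a conductor-like polarizable continuum model of acetonitrile is 4.1 kcal/mol higher than counted from the separated molecules. One caution: in a basis of this size each partner borrows the other's basis functions once the two are close, which lowers the complex and the transition state by a few kcal/mol against the separated molecules (basis-set superposition).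

Where does the step lead? The step has a reaction energy of -6.7 kcal/mol in electronic energy between the minima at the two ends of the path at B3LYP-D3(BJ)/ma-def2-SVP (with p functions on hydrogen) in a conductor-like polarizable continuum model of acetonitrile. The path ends with a reaction energy of -6.0 kcal/mol in electronic energy between the minima at the two ends of the path at ωB97M-V/def2-TZVP//B3LYP-D3(BJ)/ma-def2-SVP (with p functions on hydrogen) in a conductor-like polarizable continuum model of acetonitrile.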